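`CC(=O)[N-:3]/[N+:4](C)=[N:2]/C(F)F.FC(F)[C:6]#[CH:7]`

Five atoms make the ring where the bonds change: N2, N4, N3, C6 and C7. I write the reaction down as drawn: `CC(=O)[N-:3]/[N+:4](C)=[N:2]/C(F)F.FC(F)[C:6]#[CH:7]>>CC(=O)[N:3]1[N:4](C)[N:2](C(F)F)[CH:7]=[C:6]1C(F)F`. As drawn, from left to right, this step is a 1,3-dipolar cycloaddition of an azimine to an alkyne.

I read the atoms one by one. N3 carries the acetyl group and, as drawn, the negative charge. N4 carries the methyl group and the positive charge. N2 carries a difluoromethyl group. In the alkyne, C6 bears the other difluoromethyl group and C7 bears hydrogen. N2-C7 forms. N3-C6 forms. N2-N4 drops to a single bond. C7-C6 is triple in the alkyne and double in the ring.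

Now my questions. How high is the climb to the saddle point? How far does that number move when I change the kind of energy? How far does it move when I change the level on the same geometries?

I fix my convention now. Unless something else is named, an energy here is an electronic energy at ωB97M-V/def2-TZVP on geometries from B3LYP-D3(BJ)/def2-SVP in the gas phase, and a barrier is counted from the separated molecules. In the calculation, the step has a 10.1 kcal/mol barrier in electronic energy above the separated molecules at ωB97M-V/def2-TZVP//B3LYP-D3(BJ)/def2-SVP in the gas phase.

I go through the kinds of energy in turn. With zero-point energy included, the step shows an 11.0 kcal/mol barrier in electronic energy with zero-point energy above the separated molecules at ωB97M-V/def2-TZVP//B3LYP-D3(BJ)/def2-SVP in the gas phase. The enthalpy of activation is the enthalpy of the transition state minus that of the reactants, which is the electronic energy difference with zero-point and thermal terms included. For this step I find a 10.6 kcal/mol barrier in enthalpy above the separated molecules at ωB97M-V/def2-TZVP//B3LYP-D3(BJ)/def2-SVP in the gas phase.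

The step has a 24.2 kcal/mol barrier in free energy (harmonic, 1 atm) above the separated molecules at ωB97M-V/def2-TZVP//B3LYP-D3(BJ)/def2-SVP in the gas phase. I switch the standard state and get a 22.3 kcal/mol barrier in free energy (harmonic, 1 M) above the separated molecules at ωB97M-V/def2-TZVP//B3LYP-D3(BJ)/def2-SVP in the gas phase. Next I treat the low modes separately, and the step shows a 24.9 kcal/mol barrier in free energy (low modes after Grimme, 1 atm) above the separated molecules at ωB97M-V/def2-TZVP//B3LYP-D3(BJ)/def2-SVP in the gas phase. I keep that treatment, switch the standard state again, and arrive at a 23.0 kcal/mol barrier in free energy (low modes after Grimme, 1 M) above the separated molecules at ωB97M-V/def2-TZVP//B3LYP-D3(BJ)/def2-SVP in the gas phase.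

I turn to the other levels on the same geometries. With the saddle point and the minima on both sides kept as optimised at B3LYP-D3(BJ)/def2-SVP, the barrier in electronic energy above the separated molecules in the gas phase comes to 3.9 kcal/mol at B3LYP-D3(BJ)/def2-SVP, 10.6 kcal/mol at ωB97X-D/6-311+G(d,p), 6.9 kcal/mol at ωB97X-D/def2-SVP, 12.5 kcal/mol at ωB97X-D/def2-TZVP and 10.1 kcal/mol at ωB97M-V/def2-TZVP. I take the shifts one at a time. Going from B3LYP-D3(BJ)/def2-SVP to ωB97X-D/def2-SVP//B3LYP-D3(BJ)/def2-SVP, in electronic energy in the gas phase, raises the barrier, counted from the separated molecules, by 3.0 kcal/mol. On to the next: going from B3LYP-D3(BJ)/def2-SVP to ωB97X-D/def2-TZVP//B3LYP-D3(BJ)/def2-SVP, in electronic energy in the gas phase, raises the barrier, counted from the separated molecules, by 8.6 kcal/mol. And the remaining one: going from B3LYP-D3(BJ)/def2-SVP to ωB97X-D/6-311+G(d,p)//B3LYP-D3(BJ)/def2-SVP, in electronic energy in the gas phase, raises the barrier, counted from the separated molecules, by 6.7 kcal/mol.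

Now I go to the end of the path. The geometry's own level gives a reaction energy in electronic energy between the minima at the two ends of the path at B3LYP-D3(BJ)/def2-SVP in the gas phase that comes to -61.0 kcal/mol. The step ends with a reaction energy in electronic energy between the minima at the two ends of the path at ωB97M-V/def2-TZVP//B3LYP-D3(BJ)/def2-SVP in the gas phase that comes to -62.8 kcal/mol.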